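Begin with the drawings and ask what they fix. Two furans, `CC[c:5]1[cH:3][cH:7][cH:8]o1` in the ethyl member and `Cl[c:5]1[cH:3][cH:7][cH:8]o1` in the chloro member, meet the same partner, `CC(=O)/[CH:4]=[CH:9]/Cl`. In that partner C4 carries the acetyl group and C9 carries a chlorine. In each furan C5 and C8 are the carbons beside the ring oxygen. C5-C9 and C8-C4 form, which gives two new bonds, and the drawn product has a double bond at C3-C7 and single bonds at C5-C3, C7-C8 and C9-C4. The varied group stands on C5, directly on an atom that gains a bond.

What should that change do to the barrier? The forecaster reasoned that the reaction would be driven by donation from the furan into the alkene partner. It thought that ethyl would raise the furan's occupied pi system and so lower the barrier. It reasoned that chlorine would give a little through its pi system but pull clearly through its sigma bond, and that this furan would be a somewhat poorer diene. It thought that joining the ethyl-bearing C5 to C9 would blunt part of that advantage, but that the gain in nucleophilicity would remain. It concluded that the ethyl member would have the lower barrier, and it guessed a figure for the gap.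

Energies are given in electronic energy at ωB97M-V/def2-TZVP//B3LYP-D3(BJ)/def2-SVP in the gas phase, unless something else is named, and a barrier is counted from the separated molecules. The blind forecast that the ethyl member would have the lower barrier holds: the barrier in electronic energy above the separated molecules at ωB97M-V/def2-TZVP//B3LYP-D3(BJ)/def2-SVP in the gas phase for the chloro member, 20.1 kcal/mol, is higher than that for the ethyl member, 18.9 kcal/mol. On the size of the gap, the blind forecast of 1.5 kcal/mol for the gap by which the ethyl member would lie below the other, both barriers taken in electronic energy above the separated molecules at ωB97M-V/def2-TZVP//B3LYP-D3(BJ)/def2-SVP in the gas phase, came out 0.3 kcal/mol too large, which counts as a hit.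

What, then, does replacing ethyl with chloro on C5 do to the barrier? The barrier in electronic energy above the separated molecules at ωB97M-V/def2-TZVP//B3LYP-D3(BJ)/def2-SVP in the gas phase of the chloro member lies 1.2 kcal/mol above that of the ethyl member.

Does anything at the transition states go with that figure? The calculation has an endo transition state for each member, with a ring of six reacting atoms and with the acetyl carbonyl group s-cis to the reacting C9-C4 double bond. The changed group stands on C5. The bond to ask about next is C5-C9, and then C8-C4. The bond orders are of Wiberg's kind, in the IAO basis and the charges are IAO charges, at B3LYP-D3(BJ)/def2-SVP. How far has each forming bond come, and what charges sit on the atoms at its far ends? The two members are about the same in the share of its change in bond order that C5-C9 has made, the share of its change in bond order that C8-C4 has made, the charge on C8, the charge on C9 and the charge on C4, all at the transition state.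

Which reacting atom is still unaccounted for? The one carrying the change: the charge on C5 at the transition state of the ethyl member, 0.20 e, is more positive than that at the transition state of the chloro member, 0.16 e.

Where on the path do the two saddle points stand? The transition state is central in both members.

Where does the step end? For the two products, the reaction energy in electronic energy between the separate, relaxed molecules of the two sides at ωB97M-V/def2-TZVP//B3LYP-D3(BJ)/def2-SVP in the gas phase for the ethyl member, -14.2 kcal/mol, and that for the chloro member, -14.9 kcal/mol, are about the same.

One check remains: how much of the difference hangs on the method used for the energies? The barrier in electronic energy above the separated molecules at B3LYP-D3(BJ)/def2-SVP in the gas phase for the chloro member, 16.7 kcal/mol, is higher than that for the ethyl member, 15.2 kcal/mol.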